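On seeing `CCC[C@@H:4]([CH:2]=[CH2:3])[O:8][C:9](C)=[CH2:5]` beside `CCC/[CH:4]=[CH:2]\[CH2:3][CH2:5][C:9](C)=[O:8]`, the forecaster pictured a single shift around a closed loop of atoms. What the drawings themselves show is plain enough. O8-C4 breaks and C5-C3 forms. C9-O8 rises to a double bond and C4-C2 rises to a double bond. C5-C9 drops to a single bond and C2-C3 drops to a single bond. The reacting atoms C4, C2, C3, C5, C9 and O8 form a ring of six atoms at the transition state, and its shape is a boat.

How high would the barrier be? The forecaster reasoned that a boat should suffer from eclipsing along the two developing bonds. It reasoned that the methyl group on C9 would come close to the allyl fragment, and that the boat should therefore cost extra energy. The methyl group on C9 and the propyl group on C4 were expected to donate some electron density into the changing bonds and to trim the barrier. The forecaster judged that the cost of the boat would outweigh this help.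

What would the geometry look like? The forecaster expected the carbon-oxygen bond to be stretched beyond a normal single bond but still short of broken, and it expected the new carbon-carbon bond to be still long. The forecaster thought that the propyl group on C4 would stabilise developing positive character there, so that the breaking bond should be further along than the forming one. As a whole the transition state was expected to be central.

Now to the calculation, beginning with the geometry of the breaking bond. The optimised path starts with O8-C4 at 1.43 Å at the reactant end of the path. The saddle point has O8-C4 at 1.97 Å at the transition state. The forecast of 1.95 Å for O8-C4 is 0.02 Å shorter than the calculated value and counts as a hit.

The forming bond is the next question. In the optimised saddle point one finds C5-C3 at 2.42 Å, and the path closes with C5-C3 at 1.55 Å at the product end of the path. On this distance, the blind forecast of 2.25 Å for C5-C3 at the transition state is 0.17 Å shorter than the calculated value.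

How far have the two bonds come in terms of bond order? A word on definitions is needed: bond orders are Wiberg bond orders in the IAO basis and charges are IAO charges, at B3LYP-D3(BJ)/def2-SVP. The computed saddle point carries an O8-C4 bond order of 0.38 at the transition state and a C5-C3 bond order of 0.29. By that count O8-C4 has covered 58% of the way to its product bond order, while C5-C3 has covered 29% of the way to its product bond order. In the calculation, on average the two forming and breaking bonds stand at 44% of their change in bond order. Regarding the place of the saddle point on the path, the blind forecast that the transition state would be central holds: the saddle point is central.

The energy remains. The convention comes before it: barriers are counted from the reactant at its lowest located minimum; unless something else is named they are given in electronic energy, in the gas phase, at PBE0-D3(BJ)/def2-SVP//B3LYP-D3(BJ)/def2-SVP. For the energy of the whole change the calculation finds a reaction energy in electronic energy between the separate, relaxed molecules of the two sides at PBE0-D3(BJ)/def2-SVP//B3LYP-D3(BJ)/def2-SVP in the gas phase that comes to -21.0 kcal/mol. With another functional and a different basis the same geometries give a barrier of 36.5 kcal/mol in electronic energy above the reactant at its lowest located minimum at M06-2X/def2-TZVP//B3LYP-D3(BJ)/def2-SVP in the gas phase. The climb to the boat comes out as a barrier of 32.0 kcal/mol in electronic energy above the reactant at its lowest located minimum at PBE0-D3(BJ)/def2-SVP//B3LYP-D3(BJ)/def2-SVP in the gas phase. For this height, the blind forecast of 30.0 kcal/mol for the barrier in electronic energy above the reactant at its lowest located minimum at PBE0-D3(BJ)/def2-SVP//B3LYP-D3(BJ)/def2-SVP in the gas phase lies 2.0 kcal/mol under the calculated value and counts as a hit.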